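`N#Cc1ccc([C:6](=[O:8])[SiH3:2])cc1`

Bonds to sort out here: Si2-O8 and Si2-C6, in the reaction as drawn, `N#Cc1ccc([C:6](=[O:8])[SiH3:2])cc1>>N#Cc1ccc([C:6][O:8][SiH3:2])cc1`.

As drawn, from left to right, this step is a 1,2-shift of silicon from carbon to oxygen in an acylsilane.

Left side, one molecule: a benzene ring with a cyano group on it and, para to that group, the carbonyl carbon C6. C6 is double-bonded to O8 and singly bonded to Si2, a silicon that carries three hydrogens. Right side, again one molecule, and an isomer of the left one: the atom count is identical, and only the connections at Si2, C6 and O8 differ. Note for later: C6 and O8 are bonded to each other on both sides of the arrow, so the silicon's old and new partners are adjacent atoms. Si2-O8 is the new bond on the product side, and Si2-C6 is gone. C6-O8 drops to a single bond. O8 ends up as a two-coordinate oxygen between C6 and Si2. At C6 the drawing counts four bonds on the left, with the double one counted twice, and two on the right. It has no hydrogen on it, so the right-hand C6 is a carbene carbon. Neither side is drawn with a formal charge on any atom.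

Everything here is at B3LYP-D3(BJ)/def2-SVP in the gas phase, the geometries and harmonic frequencies too; throughout this class one molecule becomes another; the two reaction energies told here are taken between the reactant and the product, each at its lowest located minimum, as the product side's energy less the reactant side's. For this step the calculation gives a reaction energy of 32.7 kcal/mol in electronic energy and of 32.5 kcal/mol with zero-point energy: its correction is -0.2 kcal/mol. Zero-point energy is what vibrations hold even at absolute zero; no molecule is gained or lost here, so the correction reflects stiffer or softer vibrations, not more or fewer of them. Over all 14,077 computed steps in which one molecule becomes another, whatever their class, none larger than 26 non-hydrogen atoms, the middle one of the corrections is 0.0 kcal/mol; four in five stay between -0.9 kcal/mol and +1.8 kcal/mol; where no class is known, nothing is added to the electronic reaction energy; keep a margin of 1.8 kcal/mol. Within the class, over 105 counted steps, the correction has its median at -0.7 kcal/mol; -0.9 kcal/mol to -0.3 kcal/mol holds four of five; the step told here stands over that range. For a further step of the class: take 0.7 kcal/mol off its electronic reaction energy to obtain the one with zero-point energy; margin 0.4 kcal/mol, as far as that range reaches from the median; the margins told here describe the correction's spread, not the reaction energy's accuracy. This step by the coarser rule: 32.7 kcal/mol unchanged, against 32.5 kcal/mol from the calculation, a gap of 0.2 kcal/mol, inside that rule's margin of 1.8 kcal/mol. Worked with the class's median, 32.7 kcal/mol less 0.7 kcal/mol comes to 32.0 kcal/mol, 0.5 kcal/mol from the computed 32.5 kcal/mol, outside the class's margin of 0.4 kcal/mol; the nearer estimate is the coarser one.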